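`[F:6][C:7][F:1].CCOC(C)(C)[C:3]#[CH:8]`

Two bonds to make, C7-C8 and C7-C3, and none to break outright: `[F:6][C:7][F:1].CCOC(C)(C)[C:3]#[CH:8]>>CCOC(C)(C)[C:3]1=[CH:8][C@:7]1([F:6])[F:1]`. As drawn, from left to right, this step is an addition of a singlet carbene to an alkyne (a cyclopropene forms). Left side, two molecules. `[F:6][C:7][F:1]` is difluorocarbene: C7 carries F6 and F1 and no third atom, and the drawing gives it no formal charge. `[CH:8]#[C:3]C(C)(C)OCC` is a terminal alkyne. C8 is its end carbon and bears the one alkyne hydrogen; C3 is the inner alkyne carbon. Bonded to C3 is a carbon that bears two methyl groups and an ethoxy group, so the ether oxygen stands two bonds away from C3. The right side is one molecule, `CCOC(C)(C)[C:3]1=[CH:8][C:7]1([F:6])[F:1]`, a cyclopropene: a ring of three carbons with one double bond in it. Both new bonds end at C7, the ring carbon that carries the two fluorines. C8-C3 is drawn triple in the alkyne and double in the product, and that double bond lies in the ring. C3 is the ring carbon with the substituent, C8 the ring carbon with the hydrogen. Only the level of the energy changes: the geometries are those of B3LYP-D3(BJ)/def2-SVP; by reaction energy is meant the difference between the separate, relaxed molecules of the two sides; all energies are electronic energies in the gas phase. The reaction energy of this step is -57.8 kcal/mol at B3LYP-D3(BJ)/def2-SVP, -51.2 kcal/mol at ωB97M-V/def2-TZVP; the shift is +6.6 kcal/mol. Among the 239 steps counted for this class, the median shift is +6.1 kcal/mol, with eight of ten between +5.0 kcal/mol and +7.3 kcal/mol; among those counted, this step lies inside that span. Given a further step of the class, its reaction energy at B3LYP-D3(BJ)/def2-SVP plus 6.1 kcal/mol stands for the one at ωB97M-V/def2-TZVP, usually to within 1.2 kcal/mol, that span's farthest reach from its median; such a margin covers the move from one level to the other and says nothing of the error left at the second. For this step the rule yields -57.8 kcal/mol plus 6.1 kcal/mol, that is -51.7 kcal/mol; at ωB97M-V/def2-TZVP the calculation gives -51.2 kcal/mol; 0.5 kcal/mol apart, inside the margin.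

How often such an estimate holds was counted on some computed cases of the class; for further cases it may hold less often.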